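The reacting atoms and their neighbours can be read from the drawn step, `[CH:2]#[N+:9][NH-:6].Fc1cccc(C[C:3]#[CH:4])c1>>Fc1cccc(C[c:3]2[cH:2][n:9][nH:6][cH:4]2)c1`. C2 carries a hydrogen and is triple-bonded to N9, which bears the formal positive charge. N6, joined to N9, carries a hydrogen and the formal negative charge. In the other partner, C3 and C4 are the two alkyne carbons. C4 is the terminal one and carries a hydrogen, while C3 carries a methylene group that links it to a benzene ring with a fluorine in the meta position. The drawn product has a five-membered ring of C3, C2, N9, N6 and C4, so two bonds form: C2-C3 and N6-C4. The methylene group stays on C3. The step drawn here, read from left to right, is a 1,3-dipolar cycloaddition of a nitrile imine to an alkyne.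

The saddle point and the minima on both sides were optimised at B3LYP-D3(BJ)/def2-SVP, and each other level named below is a single point on those geometries. At the saddle point the reacting atoms form a ring of five atoms. How high is the barrier at the level of the geometries? What do the other levels give for this same saddle point, and how large is the shift at each of them? The level here is B3LYP-D3(BJ)/def2-SVP in the gas phase and the kind of energy electronic energy, save where another is named; a barrier is measured from the complex of the two partners. The calculation gives a barrier of 11.8 kcal/mol in electronic energy above the complex of the two partners at B3LYP-D3(BJ)/def2-SVP in the gas phase. Next comes a barrier of 13.8 kcal/mol in electronic energy above the complex of the two partners at M06-2X/6-311+G(d,p)//B3LYP-D3(BJ)/def2-SVP in the gas phase. Beside it stands a barrier of 14.7 kcal/mol in electronic energy above the complex of the two partners at M06-2X/def2-TZVP//B3LYP-D3(BJ)/def2-SVP in the gas phase. A further single point yields a barrier of 11.4 kcal/mol in electronic energy above the complex of the two partners at PBE0-D3(BJ)/def2-TZVP//B3LYP-D3(BJ)/def2-SVP in the gas phase. Another supplies a barrier of 14.5 kcal/mol in electronic energy above the complex of the two partners at ωB97X-D/6-311+G(d,p)//B3LYP-D3(BJ)/def2-SVP in the gas phase. The series closes with a barrier of 15.3 kcal/mol in electronic energy above the complex of the two partners at ωB97X-D/def2-TZVP//B3LYP-D3(BJ)/def2-SVP in the gas phase.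

Now the reaction energies, in the same order of levels. The step shows a reaction energy of -103.2 kcal/mol in electronic energy between the minima at the two ends of the path at B3LYP-D3(BJ)/def2-SVP in the gas phase. Next comes a reaction energy of -103.3 kcal/mol in electronic energy between the minima at the two ends of the path at M06-2X/6-311+G(d,p)//B3LYP-D3(BJ)/def2-SVP in the gas phase. Beside it stands a reaction energy of -102.1 kcal/mol in electronic energy between the minima at the two ends of the path at M06-2X/def2-TZVP//B3LYP-D3(BJ)/def2-SVP in the gas phase. A further single point yields a reaction energy of -108.8 kcal/mol in electronic energy between the minima at the two ends of the path at PBE0-D3(BJ)/def2-TZVP//B3LYP-D3(BJ)/def2-SVP in the gas phase. Another supplies a reaction energy of -105.8 kcal/mol in electronic energy between the minima at the two ends of the path at ωB97X-D/6-311+G(d,p)//B3LYP-D3(BJ)/def2-SVP in the gas phase. The series closes with a reaction energy of -105.2 kcal/mol in electronic energy between the minima at the two ends of the path at ωB97X-D/def2-TZVP//B3LYP-D3(BJ)/def2-SVP in the gas phase.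

What remains is the shift of the barrier at each level, again in the same order. Taking the shifts one at a time, going from B3LYP-D3(BJ)/def2-SVP to M06-2X/6-311+G(d,p)//B3LYP-D3(BJ)/def2-SVP, in electronic energy in the gas phase, raises the barrier, counted from the complex of the two partners, by 2.0 kcal/mol. Next, going from B3LYP-D3(BJ)/def2-SVP to M06-2X/def2-TZVP//B3LYP-D3(BJ)/def2-SVP, in electronic energy in the gas phase, raises the barrier, counted from the complex of the two partners, by 2.9 kcal/mol. In the third case, going from B3LYP-D3(BJ)/def2-SVP to PBE0-D3(BJ)/def2-TZVP//B3LYP-D3(BJ)/def2-SVP, in electronic energy in the gas phase, moves the barrier, counted from the complex of the two partners, by 0.4 kcal/mol, which counts as about the same. In the fourth case, going from B3LYP-D3(BJ)/def2-SVP to ωB97X-D/6-311+G(d,p)//B3LYP-D3(BJ)/def2-SVP, in electronic energy in the gas phase, raises the barrier, counted from the complex of the two partners, by 2.7 kcal/mol. Finally, going from B3LYP-D3(BJ)/def2-SVP to ωB97X-D/def2-TZVP//B3LYP-D3(BJ)/def2-SVP, in electronic energy in the gas phase, raises the barrier, counted from the complex of the two partners, by 3.5 kcal/mol.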